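Bonds to make and break in `Fc1cccc([C:2]([CH:9]=[CH2:6])=[N+:1]=[N-:4])c1>>Fc1cccc([C:2]2=[CH:9][CH2:6][N:4]=[N:1]2)c1`: C6-N4 is the one to make, and no bond is drawn as breaking. As drawn, from left to right, this step is a 1,5-electrocyclisation of a vinyldiazo compound to a 3H-pyrazole.

Reactant, atom by atom, for my own later use. C2 is the hub. It carries a benzene ring, and that ring has a fluorine meta to C2. C2 also carries the vinyl group and the diazo unit. In the diazo unit, C2 is double-bonded to N1 and N1 is double-bonded to N4. N1 has the formal plus charge, and N4, the terminal nitrogen, has the formal minus. In the vinyl group, C9 bears one hydrogen and is double-bonded to C6, a terminal methylene with two hydrogens. Follow the chain along and it reads C6, C9, C2, N1, N4: five heavy atoms in a row, with a carbon at one end and a nitrogen at the other.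

Now the changes. The two chain ends join, and C6-N4 forms. C6-C9 drops to a single bond. C9-C2 rises to a double bond, and C2-N1 drops to a single bond. N1-N4 is drawn as a double bond on both sides of the arrow, so the drawing gives it no change in order, though the formal charges on N1 and N4 are gone.

What is new in the product is a five-membered ring of C2, C9, C6, N4 and N1, with no formal charges. C6 is now a ring methylene bonded to N4, and C2 still bears the fluorophenyl ring, which is drawn the same on both sides.

Geometries from B3LYP-D3(BJ)/def2-SVP; on them electronic energies in the gas phase, barriers from the reactant at its lowest located minimum. +0.9 kcal/mol: by so much this step's barrier moves from B3LYP-D3(BJ)/def2-SVP, 23.9 kcal/mol, to ωB97M-V/def2-TZVP, 24.8 kcal/mol. Among the 54 steps of its class computed alike the median move is +0.5 kcal/mol; between -0.5 kcal/mol and +1.0 kcal/mol lie eight of ten: this step lies inside that span. The class's median move, +0.5 kcal/mol, is small: what counts on a next step of this class computed alike is the allowance: the barrier at B3LYP-D3(BJ)/def2-SVP with the median added came within 1.0 kcal/mol of the barrier at ωB97M-V/def2-TZVP in eight of ten or more of these steps. For this step too the sum came within the allowance: 24.4 kcal/mol, 0.4 kcal/mol from its barrier at ωB97M-V/def2-TZVP; taken as it is, the barrier at B3LYP-D3(BJ)/def2-SVP misses that at ωB97M-V/def2-TZVP by 0.9 kcal/mol; this step is itself among the 54 steps counted.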